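On seeing the two structures, the forecaster thought of a five-membered ring closing in a single event. It reasoned that the alkene, with a formyl group at one end and a trifluoromethyl group at the other, should take up electron density from the other molecule. The forecaster mistook the carbon end of the three-atom unit for its more nucleophilic terminus, which in a nitrile oxide is the oxygen. It reasoned that the alkene carbon beta to the carbonyl group should be the more electrophilic of the two. From this the forecaster concluded that the carbon-carbon contact would be shorter than the carbon-oxygen contact at the saddle point.

On the height of the barrier, the forecaster reasoned that both groups on the alkene should make its vacant orbital easier to reach, and it expected the formyl group to stay conjugated and accept density. On where the saddle point would lie, the forecaster pictured forming bonds that would still be long. It assumed that neither molecule would be bent much out of shape, and it expected an early transition state.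

What do the drawn structures themselves say? To name the molecules, partner A is `C[C:5]#[N+:8][O-:3]`, which bears O3, C5 and N8, and partner B is `O=C/[CH:2]=[CH:9]/C(F)(F)F`, which bears C2 and C9. The whole change is `C[C:5]#[N+:8][O-:3].O=C/[CH:2]=[CH:9]/C(F)(F)F>>C[C:5]1=[N:8][O:3][C@H:2](C=O)[C@H:9]1C(F)(F)F`. C5-C9 forms and O3-C2 forms, and the product `C[C:5]1=[N:8][O:3][C@H:2](C=O)[C@H:9]1C(F)(F)F` contains a ring of five atoms as drawn. C9 carries the trifluoromethyl group and C2 carries the formyl group. In the drawn product C5-N8 drops to a double bond and C9-C2 drops to a single bond. The reacting atoms at the saddle point form a ring of five atoms, and the carbonyl of the formyl group is s-cis to the reacting double bond beside it.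

How does the path run? In the calculation, the path runs in one stage.

How long is the carbon-carbon contact at the saddle point? The optimised structure has a C5-C9 distance of 2.17 Å at the transition state. The forecast of 2.15 Å for C5-C9 is 0.02 Å shorter than the calculated value and counts as a hit. At the far side stands a C5-C9 distance of 1.52 Å at the product end of the path.

And the carbon-oxygen contact? Here the computed geometry shows an O3-C2 distance of 2.31 Å at the transition state. On this second distance, the forecast of 2.45 Å for O3-C2 is 0.14 Å longer than the calculated value and counts as a hit. The finished ring has an O3-C2 distance of 1.44 Å at the product end of the path.

How far have the bonds changed at that point? A word on definitions comes before the answer: charges are IAO charges and bond orders are Wiberg bond orders in the IAO basis, at B3LYP-D3(BJ)/def2-SVP. For the two new bonds, C5-C9 stands at 33% of its change in bond order at the transition state, and O3-C2 stands at 22% of its change in bond order. The mean is also available: on average the two forming bonds stand at 27% of their change in bond order. The bonds inside the two molecules can be read beside these: the saddle point carries a C5-N8 bond order of 2.11, a C9-C2 bond order of 1.54 and an N8-O3 bond order of 1.42. As to the place of the saddle point on the path, the blind forecast that the transition state would be early holds: the saddle point is early.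

Which way does charge move? According to the calculation, partner A has given up 0.10 e of charge at the transition state. The frontier orbitals can be set beside that: the gap from the HOMO of partner A to the LUMO of partner B at B3LYP-D3(BJ)/def2-SVP, 4.1 eV, is smaller than the gap from the HOMO of partner B to the LUMO of partner A at B3LYP-D3(BJ)/def2-SVP, 8.5 eV.

What does it cost to bring the two molecules into shape? The convention for energies has to be fixed at this point: what follows is electronic energy with zero-point energy at ωB97M-V/def2-TZVP on geometries from B3LYP-D3(BJ)/def2-SVP in the gas phase wherever nothing else is named, with each barrier counted from the separated molecules. For the cost of bending each molecule, the electronic distortion energy of partner A at B3LYP-D3(BJ)/def2-SVP in the gas phase, 16.8 kcal/mol, is larger than that of partner B, 7.1 kcal/mol. The balance against the attraction between them is given as well: the 16.8 kcal/mol of electronic energy to distort partner A, the 7.1 kcal/mol of electronic energy to distort partner B and the electronic interaction energy of -20.9 kcal/mol between them add up to the barrier of 3.0 kcal/mol in electronic energy above the separated molecules at B3LYP-D3(BJ)/def2-SVP in the gas phase.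

Where does the product lie? The ring closure comes with a reaction energy in electronic energy with zero-point energy between the separate, relaxed molecules of the two sides at ωB97M-V/def2-TZVP//B3LYP-D3(BJ)/def2-SVP in the gas phase that comes to -44.6 kcal/mol.

How high, finally, is the barrier? The calculation arrives at a barrier in electronic energy with zero-point energy above the separated molecules at ωB97M-V/def2-TZVP//B3LYP-D3(BJ)/def2-SVP in the gas phase that comes to 9.7 kcal/mol. The blind forecast of 11.0 kcal/mol for the barrier in electronic energy with zero-point energy above the separated molecules at ωB97M-V/def2-TZVP//B3LYP-D3(BJ)/def2-SVP in the gas phase lies 1.3 kcal/mol over the calculated value and counts as a hit.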